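`CCOC(=O)/[CH:8]=[CH:3]/[CH2:9][S@@:5](C)=[O:2]`

We have two bonds to settle on this board, C8-O2 to make and C9-S5 to break, and the reaction as drawn is `CCOC(=O)/[CH:8]=[CH:3]/[CH2:9][S@@:5](C)=[O:2]>>CCOC(=O)[C@@H:8]([CH:3]=[CH2:9])[O:2][S:5]C`.

The step drawn here, read from left to right, is a [2,3]-sigmatropic rearrangement of an allylic sulfoxide or selenoxide (the Mislow-Evans type).

Let us read the left side slowly. S5 carries a methyl group, the oxygen O2 and the methylene carbon C9. C9 is joined to C3, and C3 is double-bonded to C8, which bears the ethyl ester group. Now the right side. C8 carries the ester group, O2 and C3, while C3 and C9 make up a terminal vinyl group. O2 is bonded to both C8 and S5, and S5 keeps its methyl group. In the drawing C3-C9 rises to a double bond, C8-C3 drops to a single bond and S5-O2 drops to a single bond.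

If we walk around the board from C8 through C3, C9 and S5 to O2, we have the ring of five atoms that the reacting atoms form at the transition state. That transition state is s-cis: the non-reacting carbonyl group on C8 has its oxygen on the same side of its bond to C8 as the double bond C8-C3.

Two things are open here, and we take each one as we reach it. For the numbers we write on the board, the level is B3LYP-D3(BJ)/def2-SVP in the gas phase and the energies are given in electronic energy, unless something else is named; a barrier is counted from the minimum at the reactant end of the path. We also fix one term: by bond order is meant the Wiberg bond order in the IAO basis.

Our eyes go to C8-O2 and C9-S5: at 1% of the stretch of the path in which the bonds change the electronic energy at B3LYP-D3(BJ)/def2-SVP in the gas phase is 3.9 kcal/mol above the minimum at the reactant end of the path, with C8-O2 at 2.66 Å (bond order 0.06), C9-S5 at 1.96 Å (0.73).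

We also keep C3 in view, the atom between C8 and C9. Where does the transition state lie? The transition state lies at 65% of the stretch of the path in which the bonds change.

How high is that saddle point? The calculation finds a barrier in electronic energy above the minimum at the reactant end of the path at B3LYP-D3(BJ)/def2-SVP in the gas phase that comes to 12.6 kcal/mol. Beside it we write a barrier in electronic energy above the minimum at the reactant end of the path at ωB97M-V/def2-TZVP//B3LYP-D3(BJ)/def2-SVP in the gas phase that comes to 26.6 kcal/mol.

Back to C8-O2 and C9-S5 at the saddle point: at 65% of the stretch of the path in which the bonds change the electronic energy at B3LYP-D3(BJ)/def2-SVP in the gas phase is 12.6 kcal/mol above the minimum at the reactant end of the path, with C8-O2 at 2.03 Å (bond order 0.39), C9-S5 at 2.62 Å (0.27).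

At 65% of that stretch the path is not yet at its end: the energy there lies 15.1 kcal/mol above the minimum at the product end of the path. The step has a reaction energy of -2.5 kcal/mol in electronic energy between the minima at the two ends of the path at B3LYP-D3(BJ)/def2-SVP in the gas phase.

Do the two bonds change together or one after the other? Along the path C9-S5 changes before C8-O2.

Where does each bond stand in that sequence? C9-S5 is half changed at 52% of the stretch of the path in which the bonds change, and C8-O2 is half changed at 71% of that stretch.

Which of the two has come further at the saddle point? At the transition state, C8-O2 is less advanced than C9-S5.

How far have the pair come there on average? The two forming and breaking bonds have made 53% of their change in bond order at the transition state, on average: by that measure (under 40% early, over 60% late) it is central; where it lies on the way, in per cent of the stretch, is another measure.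

Along the path the bonds change in one stage. The def2-SVP basis is too small for the bonds of oxidised sulfur. With the geometries unchanged, a better level, ωB97M-V/def2-TZVP, gives this step a reaction energy of +6.3 kcal/mol. In electronic energy the step is therefore uphill, not downhill.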